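Start with the neighbours of the bond that joins the central rings of this molecule, a benzene ring bearing a methyl group and an aryloxy arm, tied to a dimethylated pyrazole: `c1c(c(cc(c1)S(Nc1sncn1)(=O)=O)C#N)[O:6][c:2]1ccc([cH:8][c:7]1-[c:1]1[n:4]n(c[c:3]1[CH3:9])C)C`. The aryloxy arm runs through O6 to a further benzene ring with a nitrile and a sulfonamide, and that sulfonamide leads on to a five-membered thiadiazole. The part that moves is C7-C1, the single bond from benzene carbon C7 to pyrazole carbon C1. Around C7-C1, C3 bears a methyl group, N4 is bare, C2 bears an ether oxygen and C8 bears a hydrogen. The step is a biaryl-type turn through the plane. In the flat form C2 lines up with N4, and C8 with C3. A neural network potential named OrbMol v2 provided both energies and geometries.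

Working from the drawing alone, the forecaster saw a lopsided pattern around the bond, with the bulky aryloxy oxygen and a bare ring nitrogen on the same edge, and a lone hydrogen and a methyl on the opposite edge. In the flat form the larger groups lay on opposite sides, which made this the easier passage, though H8 still pressed against the methyl hydrogens and the lone pairs on O6 and N4 still repelled each other. The forecaster judged that the five-membered ring splayed its substituents outward and softened the contact with the methyl, while the electrostatic push probably counted about as much as that contact. Regained conjugation between the rings repaid a little of the cost, small in-plane bending of the bond angles relieved more, and the aryloxy arm could rotate away without any hard collision. The minimum was therefore judged clearly twisted yet short of perpendicular, as the rings kept some conjugation and the methyl had only a single real partner. The barrier was pictured as moderate, well under that of the opposite flat form, where oxygen would meet the methyl.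

Now the calculation. Energies are gas-phase electronic energy, counted from the starting minimum, unless noted. The turn costs a barrier of 3.7 kcal/mol in electronic energy. The path started from a single starting conformer. The same passage also carries a free energy barrier of 5.3 kcal/mol at 298 K (low modes after Grimme) and a return barrier of 2.3 kcal/mol in electronic energy. The step ends 1.4 kcal/mol above its start in electronic energy, and in free energy at 298 K, the end minus the start is 1.5 kcal/mol.

Next, follow the geometry as the rings come round. The angle between the two ring planes goes from about 50° in the starting form to 1° at the top of the barrier and to about 45° in the final form. At the top of the barrier the torsion C2-C7-C1-C3 comes to -179°. Then look along both edges of the molecule, where the ether oxygen and the methyl are the groups to watch. Where C2 passes N4, O6···N4 closes to 2.68 Å at the top of the barrier, and on the edge where C8 faces C3, the closest contact at the top of the barrier is H8···H9 at 2.16 Å. The angle C8-C7-C1 runs from 121° in the starting form to 120° at the top of the barrier and to 121° in the final form, while C7-C1 runs from 1.48 Å through 1.48 Å at the top of the barrier to 1.47 Å.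

The forecaster's calls can now be scored. On the barrier in electronic energy the forecaster named 4.0 kcal/mol, which is 0.3 kcal/mol too high. For the twist at the start the guess, 50°, equals what was computed. The potential was built to copy ωB97M-V with def2-TZVPD. Keep the coverage of this note in view when you plan around the molecule. A second flat form, C2 beside C3, was left out.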